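How high is the barrier when this aryl ring swings past the indazole plane? Here is the drawing: `c1ccc2c(c1Nc1ccc(c(c1)OC)-n1cc(C)nc1)[n:3][n:4]([c:2]2[CH3:6])-[c:9]1[cH:7]cc(c[c:5]1[F:8])F`. The moving part is N4-C9, which ties a difluorophenyl ring to the five-membered ring of the indazole. Far from that axis, the six-membered ring of the indazole carries a nitrogen link to a methoxyphenyl ring, and that ring bears a methylimidazole. The step is a turn around the bond between two aromatic rings, by way of the flat form. Start and end are drawn alike, and no bond forms or breaks. The source of energies and coordinates is OrbMol v2, which is a neural network potential. Next to the axis, C2 bears a methyl group, N3 is bare, C5 bears a fluorine and C7 bears a hydrogen. In the flat form C2 lines up with C7, and N3 with C5. A second flat form, C2 beside C5, was left out.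

The forecaster began with the start, where the methyl on C2 and the fluorine on C5 could not both sit comfortably, and the nearby benzo hydrogen pressed the methyl towards the aryl ring, so the rings were expected to stay well twisted. Conjugation between the aryl ring and the electron-rich azole pulled towards flatness, but the forecaster judged that pull weak. In the flat form the methyl met H7, which the forecaster took as the milder steric option, eased by the wide exterior angles of the five-membered ring and partly repaid by regained conjugation. On the other side the fluorine faced the lone pair of N3, and with both ends electron-rich and the distance short, the forecaster counted this as a true electrostatic cost rather than a steric contact. The other flat form was set aside, as it avoided that cost only by pushing fluorine against methyl. Adding these contributions, the forecaster settled on a modest barrier with its peak at or very near planarity.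

Now the numbers. Barriers count from the starting form, in gas-phase electronic energy, unless noted. The computation returns a climb of 8.5 kcal/mol in electronic energy to the saddle point. The barrier belongs to a single initial conformer. For the barrier in electronic energy the forecast stood at 6.0 kcal/mol, 2.5 kcal/mol too low. Thermal corrections give 10.4 kcal/mol as the free energy of activation at 298 K (low modes treated after Grimme). The end lies at 0.9 kcal/mol in electronic energy against the start, which counts as level. The free energy of the step at 298 K comes to 0.4 kcal/mol.

Next, the geometry, for my notes. In the first minimum the twist about N4-C9 is about 65°, at the saddle point 1°, in the second minimum about 70°. On the twist at the start the forecaster gave 57°, which is about 8° too narrow. The dihedral angle C2-N4-C9-C5 measures 179° in the transition structure. At the saddle point, where C2 meets C7, H6···H7 is down to 2.04 Å. Where N3 passes C5, the nearest approach is N3···F8 at 2.54 Å. N4-C9 moves from 1.42 Å in the first minimum to 1.43 Å in the transition structure and to 1.42 Å in the second minimum. The angle N4-C9-C7 keeps the value 121° from start to end. The potential imitates ωB97M-V with def2-TZVPD.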